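I start with what the forecaster had in hand. It saw the two structures, the list of bonds that change, the level and the medium. It saw no energy, no distance and no bond order.

Let me read the structures myself. The reactant is `N[NH:1][CH2:6][C@@H:9](N)[OH:5]`. The product is `N[NH:1][C@@H:9](N)[CH2:6][OH:5]`. C6 and C9 are neighbours. N1 sits on C6 and O5 sits on C9. In the product they have swapped carbons. Four bonds are involved. C9-N1 forms. C6-O5 forms. C9-O5 breaks. C6-N1 breaks. The reacting atoms C6, C9, N1 and O5 make a ring of four atoms at the transition state. Everything else in the molecule stays bonded as it was.

Now the forecaster's line of thought. The forecaster pictured both groups sliding across the carbon-carbon bond in one motion. It reasoned that a four-centre array would give poor overlap for the breaking and the forming bonds alike. It argued that no acid or base would be there to relieve charge in an uncatalysed gas-phase step. The barrier should therefore lie above that of an ordinary substitution, in the forecaster's view. The forecaster thought that the amino group on C9 and the nucleophilic hydrazinyl nitrogen might take something off that barrier. It expected the two ends of the path to be close in energy. From that the forecaster inferred that the transition state would lie near the midpoint. It expected N1 to stand equally distant from C6 and from C9, with both carbon-nitrogen contacts stretched by the same amount.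

I go to the geometry. I take the nitrogen and its new partner. The optimised saddle point has a C9-N1 distance of 2.22 Å at the transition state. The forecast of 2.05 Å for C9-N1 came out 0.17 Å too short. Next I look at the bond that N1 gives up. It starts from a C6-N1 distance of 1.45 Å at the reactant end of the path. At the top of the path the structure shows a C6-N1 distance of 1.94 Å at the transition state. For this contact, the forecast of 2.05 Å for C6-N1 came out 0.11 Å too long, which counts as a hit.

The oxygen side comes next. On that side, C6-O5 at the transition state, 1.97 Å, is shorter than C9-O5, 2.23 Å.

Lengths are one measure. I also want to know how much bonding is left in each contact. One note on terms: the bond orders are of Wiberg's kind, in the IAO basis and the charges are IAO charges, at B3LYP-D3(BJ)/def2-SVP. I take the breaking bonds as a pair: C9-O5 has covered 83% of the way to its product bond order at the transition state, and C6-N1 has covered 60% of the way to its product bond order. The forming bonds are the other pair: C9-N1 has covered 27% of the way to its product bond order, and C6-O5 has covered 34% of the way to its product bond order. I want one figure for all four, and on average the four forming and breaking bonds stand at 51% of their change in bond order. On where the saddle point lies along the path, the blind forecast that the transition state would be central holds: the transition state is central.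

The oxygen deserves a look at its charge. In the calculation it carries -0.55 e on O5 at the reactant end of the path and -0.77 e on O5 at the transition state.

Only the energy remains. The convention comes before the value: what follows is electronic energy at ωB97M-V/def2-TZVP on geometries from B3LYP-D3(BJ)/def2-SVP in the gas phase wherever nothing else is named, with each barrier counted from the minimum at the reactant end of the path. The two minima are separated by a reaction energy in electronic energy between the minima at the two ends of the path at ωB97M-V/def2-TZVP//B3LYP-D3(BJ)/def2-SVP in the gas phase that comes to 4.3 kcal/mol. At this level the two ends lie further apart in energy than the forecaster expected. The climb to the four-membered array comes out as a barrier in electronic energy above the minimum at the reactant end of the path at ωB97M-V/def2-TZVP//B3LYP-D3(BJ)/def2-SVP in the gas phase that comes to 91.9 kcal/mol. The blind forecast of 64.0 kcal/mol for the barrier in electronic energy above the minimum at the reactant end of the path at ωB97M-V/def2-TZVP//B3LYP-D3(BJ)/def2-SVP in the gas phase came out 27.9 kcal/mol too low.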